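Study notes on a single step: `C[N+:1](C)(C)[N-:2][C:3](=[O:6])[c:4]1cccc(F)c1>>C[N:1](C)C.Fc1ccc[c:4]([N:2]=[C:3]=[O:6])c1`.

On seeing these structures the forecaster thought that N1 could leave only as a neutral tertiary amine. It reasoned that stretching N2-N1 would leave N2 short of electrons, and that C4 would shift from C3 onto N2 in the same motion. It concluded that no free nitrene would form along the way.

Now the structures as drawn, so I can find this again later. N1 carries three methyl groups and a formal positive charge. N2, its neighbour, carries a formal negative charge and is bonded to the carbonyl carbon C3. C3 also holds O6 and the ring carbon C4, and the ring has a fluorine meta to C4. One bond forms, C4-N2, and two break, C4-C3 and N2-N1. C3-N2 rises to a double bond as the isocyanate appears.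

The step drawn here, read from left to right, is a Curtius-type rearrangement of an N-acyl aminimide, the carbon group passing from the acyl carbon to nitrogen as the tertiary amine leaves.

Back to the forecast, starting with the energy. The forecaster judged the amine a reasonably good leaving group. It argued that the isocyanate and the free amine would be a very stable pair, and that the step should have a large driving force. An aryl group should migrate readily, since its pi system could bridge C3 and N2. The meta fluorine should raise the barrier slightly, since it would withdraw electron density inductively. The forecaster guessed one figure for the barrier from these points.

Then the geometry. The forecaster pictured N2-N1 elongated from a normal single bond at the transition state. It pictured C4-C3 as substantially but incompletely broken, and it assumed that C4-N2 would be only partly formed. It guessed a length for each of the two breaking bonds. The forecaster concluded that the transition state would be central, because breaking and forming should have advanced about equally.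

Now the calculation, and the energy comes first. For everything below, the level is ωB97M-V/def2-TZVP//B3LYP-D3(BJ)/def2-SVP in the gas phase and the energies are given in free energy (low modes after Grimme, 1 atm), unless something else is named; a barrier is counted from the reactant at its lowest located minimum. How high is the climb? The computed step has a barrier in free energy (low modes after Grimme, 1 atm) above the reactant at its lowest located minimum at ωB97M-V/def2-TZVP//B3LYP-D3(BJ)/def2-SVP in the gas phase that comes to 34.3 kcal/mol. The blind forecast of 30.0 kcal/mol for the barrier in free energy (low modes after Grimme, 1 atm) above the reactant at its lowest located minimum at ωB97M-V/def2-TZVP//B3LYP-D3(BJ)/def2-SVP in the gas phase was 4.3 kcal/mol too low.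

And the two sides of the step as a whole? For those the calculation has a reaction energy of -31.5 kcal/mol in free energy (low modes after Grimme, 1 atm) between the separate, relaxed molecules of the two sides at ωB97M-V/def2-TZVP//B3LYP-D3(BJ)/def2-SVP in the gas phase.

Next, the saddle point itself, which has a single imaginary frequency of 549i cm-1. N2-N1 makes up 47% of the stretching of the three forming and breaking bonds in the imaginary mode, C4-N2 makes up 43% of the stretching of the three forming and breaking bonds in the imaginary mode, and C4-C3 makes up 10% of the stretching of the three forming and breaking bonds in the imaginary mode.

What happens to the bond that ties the ring to the carbonyl carbon? The path begins with a C4-C3 distance of 1.51 Å at the reactant end of the path, and the optimised saddle point has a C4-C3 distance of 1.66 Å at the transition state. The forecast of 1.95 Å for C4-C3 was 0.29 Å too long.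

And the bond to the leaving amine? The path begins with an N2-N1 distance of 1.46 Å at the reactant end of the path, and the saddle point has an N2-N1 distance of 2.17 Å at the transition state. The forecast of 1.85 Å for N2-N1 was 0.32 Å too short.

The new bond comes last in these notes. The saddle point has a C4-N2 distance of 1.89 Å, and the far end of the path has a C4-N2 distance of 1.39 Å at the product end of the path.

Lengths alone leave open how far each bond has travelled, so I need a scale for that. Charges are IAO charges and bond orders are Wiberg bond orders in the IAO basis, at B3LYP-D3(BJ)/def2-SVP. The bond order of N2-N1 at the transition state, 0.26, is smaller than that of C4-C3, 0.60. The new bond carries a bond order of 0.39 for C4-N2 at the transition state. Around C3, the structure has a bond order of 1.64 for C3-N2 and a bond order of 1.66 for C3-O6.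

What about the timing of the three bonds? Along the path the bonds change in one stage. Along the path N2-N1 changes before C4-N2, and along the path N2-N1 changes before C4-C3. The structure at the top has a synchronicity of 0.76 at the transition state.

Last question: where does the transition state stand between the two ends? N2-N1 stands at 73% of its change in bond order at the transition state, while C4-N2 stands at 36% of its change in bond order and C4-C3 stands at 39% of its change in bond order. The breaking of N2-N1 is thus further ahead of the forming of C4-N2 than in the forecast, which had breaking and forming about equally advanced. On average the three forming and breaking bonds stand at 49% of their change in bond order. The blind forecast that the transition state would be central holds: this is a central transition state.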